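Handed only `COC(=O)C[c:5]1[n:8][n:9][n:3](-c2ccccc2)[n:6]1>>COC(=O)C[C:5]#[N+:6][N-:3]c1ccccc1.[N:8]#[N:9]`, a forecaster would think first of what the ring has to give up. The step drawn here, read from left to right, is a loss of dinitrogen from a 2,5-disubstituted tetrazole to a nitrile imine.

What can be read off the drawing without any calculation? The ring as drawn has five members. Around it run C5, N8, N9, N3 and N6. N3 carries the phenyl group, and C5 carries the methylene group with the ester. C5-N8 and N3-N9 break, N8 and N9 leave as `N#N`, and `COC(=O)C[C:5]#[N+:6][N-:3]c1ccccc1` remains, with C5 and N6 drawn joined by a triple bond and a negative formal charge on N3.

Nothing about energy stands in a drawing, so the next steps can only be reasoned. The forecaster reasoned that breaking up this ring would cost its delocalization energy. It reasoned that the dipole left behind would be a reactive, high-energy species, and that the new dinitrogen triple bond would have to pay for the step. The forecaster judged that these costs would set the height of the barrier. The two cleavages should differ at the transition state. The forecaster expected C5-N8, beside the carbon that ends in the triple bond, to be stretched further than N3-N9. It reasoned that N3 would keep some residual bonding to the departing dinitrogen. Considerable stretching and loss of ring delocalization should come before the dinitrogen bond paid anything back. The transition state should lean toward the products, and the forecaster concluded that it would be late.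

What has to be known before any of this can be weighed? Distances, to begin with. How far does the bond at the carbon end stretch on the way up? The path runs from C5-N8 at 1.36 Å at the reactant end of the path to C5-N8 at 1.78 Å at the transition state. The forecast of 2.10 Å for C5-N8 is 0.32 Å longer than the calculated value.

And the other ring bond, the one at the phenyl-bearing nitrogen? In the calculation it runs from N3-N9 at 1.33 Å at the reactant end of the path to N3-N9 at 2.22 Å at the transition state. The forecast of 1.85 Å for N3-N9 is 0.37 Å shorter than the calculated value.

Distances leave the cost open. How high is the climb, and from what zero is it counted? The level is B3LYP-D3(BJ)/def2-TZVP//B3LYP-D3(BJ)/def2-SVP in the gas phase and the energies are given in free energy (low modes after Grimme, 1 M), unless something else is named; a barrier is counted from the minimum at the reactant end of the path. For this step the calculation gives a barrier in free energy (low modes after Grimme, 1 M) above the minimum at the reactant end of the path at B3LYP-D3(BJ)/def2-TZVP//B3LYP-D3(BJ)/def2-SVP in the gas phase that comes to 31.9 kcal/mol. The blind forecast of 36.0 kcal/mol for the barrier in free energy (low modes after Grimme, 1 M) above the minimum at the reactant end of the path at B3LYP-D3(BJ)/def2-TZVP//B3LYP-D3(BJ)/def2-SVP in the gas phase lies 4.1 kcal/mol over the calculated value.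

A sceptic also wants the other end of the path. The step as a whole carries a reaction energy in free energy (low modes after Grimme, 1 M) between the minima at the two ends of the path at B3LYP-D3(BJ)/def2-TZVP//B3LYP-D3(BJ)/def2-SVP in the gas phase that comes to 5.8 kcal/mol.

A length is one witness to the state of a bond, and a second witness is still to be heard. By bond order is meant the Wiberg bond order in the IAO basis, by charge the IAO charge, at B3LYP-D3(BJ)/def2-SVP. What remains of the two breaking bonds at the saddle point? The structure holds C5-N8 with a bond order of 0.53 at the transition state and N3-N9 with a bond order of 0.29. And what has grown in their place? The same structure holds N9-N8 with a bond order of 2.53 and C5-N6 with a bond order of 1.87.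

How far along their way are the breaking bonds? C5-N8 has made 60% of its change in bond order, and N3-N9 has made 77% of its change in bond order. On average the two breaking bonds stand at 69% of their change in bond order. How evenly do they go? The calculation gives a synchronicity of 0.88 at the transition state. Does the path pause anywhere on the way? The path runs in one stage. And the sequence? Along the path N3-N9 changes before C5-N8.

One question remains: where on the path does the saddle point stand? The blind forecast that the transition state would be late holds: the transition state is late.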